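What happens in the step `C/[N:2]=[N+:1](\C)[N-:7]C(=O)C(F)(F)F.C[C:5](C)=[CH2:8]>>C[N:2]1[N:1](C)[N:7](C(=O)C(F)(F)F)[CH2:8][C:5]1(C)C`, and how high is its barrier?

Two bonds have to be made: N2-C5 forms and N7-C8 forms. None has to be broken outright. N2-N1 drops to a single bond, and C5-C8 drops to a single bond.

One reactant is an open chain of three nitrogens, N2, N1 and N7. N2 bears a methyl group and is joined to N1 by a double bond. N1, the middle nitrogen, bears another methyl group and a formal positive charge. N7 bears a formal negative charge and the trifluoroacetyl group, whose carbonyl carbon is the one attached to N7. The other reactant is an alkene, with the double bond between C5 and C8. C5 bears two methyl groups, and C8 is a methylene end.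

The two ends of the nitrogen chain take up the two alkene carbons: N2 bonds to C5, the carbon with the two methyl groups, and N7 bonds to C8, the methylene end. N1 forms no new bond and keeps its methyl group. The chain and the alkene carbons thereby close a ring of five atoms, in the order N1, N2, C5, C8, N7. In the product every ring bond is a single bond. Three nitrogens stand in a row in that ring, with methyl groups on N2 and N1 and the trifluoroacetyl group on N7. C5 holds its two methyl groups, and C8 is a methylene group between C5 and N7. Neither formal charge is left in the product as drawn: N1 and N7 are both neutral, each with three single bonds.

The structures settle which bonds change; the height of the barrier is a question for the calculation.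

No structure was relaxed in a solvent: each number there rests on single points at the gas-phase geometries and is set against the gas phase; energies are electronic, at B3LYP-D3(BJ)/def2-SVP, the barrier counted from the complex of the two partners; 0.5 kcal/mol or less counts as about the same. The calculation finds a barrier of 15.9 kcal/mol in the gas phase. With the conductor-like model, acetonitrile raises the barrier by 2.6 kcal/mol; toluene raises it by 1.4 kcal/mol. With SMD, acetonitrile raises the barrier by 2.8 kcal/mol; toluene raises it by 1.0 kcal/mol. For each solvent the two continuum models, the conductor-like one and SMD, give barriers within 0.5 kcal/mol of each other. By charge is meant the IAO charge.

The labelled atoms are the three nitrogens N2, N1 and N7 and the two alkene carbons C5 and C8; at them N2-C5 forms, N7-C8 forms, N2-N1 drops to a single bond and C5-C8 drops to a single bond. Signs aside, the labelled atoms bear 0.35 e less charge at the transition state than at the reactant end of the path. In every 100 steps computed alike whose labelled atoms bear over 0.10 e less charge, signs aside, at the transition state, acetonitrile in the conductor-like model lowers the barrier in 31, raises it in 34 and leaves it about the same in 35: this step belongs to the 34 with the higher barrier; in SMD acetonitrile raises this step's barrier.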